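Look at the groups on the reacting atoms as you find them drawn: `C=[C:7]=[O:4].C[C:3](C)=[CH:6]N>>C=[C:7]1[O:4][CH:6](N)[C:3]1(C)C`. What sits where? C3 carries two methyl groups, C6 carries an amino group and one hydrogen, and C7 carries a methylene end.

A carbon-carbon bond forms, a carbon-oxygen bond forms, a carbon-carbon double bond becomes a single bond and a carbon-oxygen double bond becomes a single bond: this step and the other members of its class, steps that start from two molecules, taken from a public data set and computed anew, share this pattern of bonds. The class takes in which changing bonds share an atom and leaves out all else in a structure; in size the members go up to 10 non-hydrogen atoms.

What are the two molecules? One is ketene, a chain of three heavy atoms with two double bonds in a row: the methylene carbon, then C7, then O4. The other is an enamine: you see C3 and C6 sharing a double bond, and the nitrogen of the amino group stands directly on C6. Which bonds change, then? C3-C7 forms between the two carbons, and this new bond links the enamine to ketene. C6-O4 forms as well, between the carbon with the amino group and the ketene oxygen. C3-C6 drops to a single bond, and C7-O4 drops to a single bond. What do you get? A new four-membered ring, an oxetane, in which C3 now bears four carbons, C6 bears nitrogen, oxygen, carbon and hydrogen, O4 bears two ring carbons, and C7 bears O4 and C3 by single bonds.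

In this class two molecules meet at the saddle point; its barriers here are measured from the separated molecules, at B3LYP-D3(BJ)/def2-SVP, gas phase, on that level's own geometries and harmonic frequencies. No vibration is ever at rest; what all of them keep at absolute zero is the zero-point energy, and its change enters the barrier. For this step the calculation gives 18.7 kcal/mol in electronic energy and 21.9 kcal/mol with zero-point energy: its correction is +3.2 kcal/mol. Among 181 steps of this class the correction runs from +0.1 kcal/mol to +2.0 kcal/mol in four cases of five, with +1.0 kcal/mol as its median; the step told here lies over that range. With 1.0 kcal/mol added, the electronic barrier met the barrier with zero-point energy within 1.0 kcal/mol in at least four of five counted steps; the same serves for a further step of the class. 18.7 kcal/mol plus 1.0 kcal/mol makes 19.7 kcal/mol; computed: 21.9 kcal/mol; the gap, 2.2 kcal/mol, lies outside the margin.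

How often such an estimate holds was counted on some computed cases of the class; for further cases it may hold less often.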